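One bond has to break in `O=[N+]([O-])c1ccc([C@H:6]2[CH:1]=[CH:3][S:8]2)cc1>>O=[N+]([O-])c1ccc(/[CH:6]=[CH:1]/[CH:3]=[S:8])cc1`, and it is S8-C6. Read the two sides of the arrow atom by atom. On the left, C6 carries a hydrogen and the nitrophenyl ring, and it is bonded to C1 and to S8. C1 and C3 share the double bond of the ring, and C3 is bonded to S8, so the atoms C6, C1, C3 and S8 close a four-membered ring. On the right that ring is gone: the atoms stand in an open chain that runs from the aryl ring through C6, C1 and C3 out to S8. The sulfur atom is bonded to C3 and C6 on the left and to C3 alone on the right. As drawn, C1-C6 rises to a double bond, S8-C3 rises to a double bond, and C3-C1 drops to a single bond. Each of C6, C1 and C3 carries one hydrogen on both sides of the arrow, so no hydrogen moves. The aryl ring stays on C6, and the nitro group is drawn alike on both sides.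

The step drawn here, read from left to right, is a four-electron ring opening of a 2H-thiete.

What a synthetic chemist wants from the calculation is plain: how high the climb is, where along the way its top comes, and what the open chain is worth in energy. Two conventions come in here. What follows is electronic energy at B3LYP-D3(BJ)/def2-SVP in the gas phase, with each barrier counted from the minimum at the reactant end of the path, wherever nothing else is named. The bond orders are of Wiberg's kind, in the IAO basis and the charges are IAO charges.

Keep an eye on S8-C6, the ring bond to sulfur: 50% of the way along the stretch of the path in which the bonds change, the electronic energy at B3LYP-D3(BJ)/def2-SVP in the gas phase lies 15.8 kcal/mol above the minimum at the reactant end of the path; S8-C6 measures 2.41 Å (bond order 0.64).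

Where does the transition state lie? The transition state is reached at 59% of the stretch of the path in which the bonds change. How high is the climb to it? The step faces a barrier that comes to 16.3 kcal/mol in electronic energy above the minimum at the reactant end of the path at B3LYP-D3(BJ)/def2-SVP in the gas phase. Beside that stands a barrier that comes to 24.0 kcal/mol in electronic energy above the minimum at the reactant end of the path at ωB97M-V/def2-TZVP//B3LYP-D3(BJ)/def2-SVP in the gas phase.

How far has the bond change come at the transition state? Judged by how far the bond change has come at the transition state, 50% (under 40% early, over 60% late), the transition state is central; the per cent of the stretch says where it lies on the way, which is another measure. Along the path the bonds change in one stage.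

Back to S8-C6: 98% of the way along the stretch of the path in which the bonds change, the electronic energy at B3LYP-D3(BJ)/def2-SVP in the gas phase lies 8.8 kcal/mol above the minimum at the reactant end of the path; S8-C6 measures 2.76 Å (bond order 0.18).

The point at 98% of that stretch is not the path's end: its energy stands 20.6 kcal/mol above the minimum at the product end of the path. The whole step has a -11.8 kcal/mol reaction energy in electronic energy between the minima at the two ends of the path at B3LYP-D3(BJ)/def2-SVP in the gas phase. With the geometries unchanged, a better level, ωB97M-V/def2-TZVP, gives this step a reaction energy of -3.8 kcal/mol.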